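`C[CH:2]=[N+:4]=[N-:3].Fc1cc(F)cc(C[C:6]#[CH:5])c1`

One group separates the two reactions: C2 of `C[CH:2]=[N+:4]=[N-:3]` carries a methyl group, and C2 of `C=[N+]=[N-]` carries a hydrogen in its place. Everything else is shared, including the alkyne partner `C#CCc1cc(F)cc(F)c1`. For the methyl member, the reaction as drawn is `C[CH:2]=[N+:4]=[N-:3].Fc1cc(F)cc(C[C:6]#[CH:5])c1>>C[C@@H:2]1[N:4]=[N:3][C:6](Cc2cc(F)cc(F)c2)=[CH:5]1`.

Where does the varied group sit relative to the reacting atoms? Two bonds form, C2-C5 and N3-C6, and they close a five-membered ring. The group stands on C2, an atom that gains a bond. It is attached directly to one end of the new framework, and C2-N4 drops to a single bond on the way to the ring, while C5-C6 drops from a triple to a double bond.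

That leaves three open questions. What does the exchange of hydrogen for methyl do to the barrier? What does it do at the transition state, bond by bond and atom by atom? Where does each reaction end?

The barrier comes into view once its terms are set: unless something else is named, barriers are counted from the separated molecules and given in electronic energy, in the gas phase, at ωB97M-V/def2-TZVP//B3LYP-D3(BJ)/def2-SVP. In the calculation, going from the hydrogen member to the methyl member lowers the barrier in electronic energy above the separated molecules at ωB97M-V/def2-TZVP//B3LYP-D3(BJ)/def2-SVP in the gas phase by 3.0 kcal/mol, from 16.7 kcal/mol to 13.7 kcal/mol.

Now the transition states, with their position on the path settled at the outset: the transition state is early in both members. For the description of each one, by bond order is meant the Wiberg bond order in the IAO basis, by charge the IAO charge, at B3LYP-D3(BJ)/def2-SVP.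

The group stands on C2. The bond to ask about is C2-C5, and then N3-C6. How far has each come in the two members, and what do the atoms at the other reacting positions carry? The two members are about the same in the share of its change in bond order that C2-C5 has made, the share of its change in bond order that N3-C6 has made, the charge on N3, the charge on C5 and the charge on C6, all at the transition state.

One reacting atom remains, the very atom that bears the group. What charge sits on C2 in each member? The charge on C2 at the transition state of the methyl member, -0.12 e, is more positive than that at the transition state of the hydrogen member, -0.29 e.

Where does the step end? The ring is `C[C@H]1C=C(Cc2cc(F)cc(F)c2)N=N1` for the methyl member and `Fc1cc(F)cc(CC2=CCN=N2)c1` for the hydrogen member. Comparing the two ends of the path, the reaction energy in electronic energy between the separate, relaxed molecules of the two sides at ωB97M-V/def2-TZVP//B3LYP-D3(BJ)/def2-SVP in the gas phase for the methyl member, -59.8 kcal/mol, is lower than that for the hydrogen member, -58.5 kcal/mol.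

A final view of the two barriers comes from the method that supplied the geometries, where the barrier in electronic energy above the separated molecules at B3LYP-D3(BJ)/def2-SVP in the gas phase for the hydrogen member, 13.3 kcal/mol, is higher than that for the methyl member, 10.6 kcal/mol.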